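Notes on the groups at the reacting atoms in `C/[N:3]=[CH:7]/[O:2][C:4](=O)c1ccncc1>>C[N:3]([CH:7]=[O:2])[C:4](=O)c1ccncc1`. As drawn, from left to right, this step is a Mumm rearrangement. In the reactant `C/[N:3]=[CH:7]/[O:2][C:4](=O)c1ccncc1`, N3 carries a methyl group and a double bond to C7. C7 holds one hydrogen and a single bond to O2. O2 links on to C4, the carbon of an acyl group: C4 has its own carbonyl oxygen and is bonded to a pyridine ring. That ring has six members, with its nitrogen opposite the ring carbon that bears the acyl group. On the way to the product `C[N:3]([CH:7]=[O:2])[C:4](=O)c1ccncc1`, a new bond N3-C4 forms and O2-C4 breaks, in the same step, and C4 passes from O2 to N3 with its carbonyl oxygen and its ring. C7-O2 rises to a double bond. C7-N3 drops to a single bond. In the product C7 is a formyl carbon and O2 is bonded to C7 alone. N3 there has three single bonds, to the methyl group, the formyl group and the acyl group. Every barrier here is an electronic energy at B3LYP-D3(BJ)/def2-SVP; the structures are the gas-phase ones throughout, and a solvent model is laid on them in single-point calculations; the zero of every barrier is the reactant at its lowest located minimum. From a conductor-like polarizable continuum model of acetonitrile to the SMD (solvation model based on density) continuum model of acetonitrile this step's barrier goes from 21.0 kcal/mol to 20.5 kcal/mol, and the shift is -0.5 kcal/mol. With 155 steps of this class counted, the median shift of the barrier is -0.5 kcal/mol; eight of ten lie between -0.8 kcal/mol and -0.3 kcal/mol; this step, itself counted, lies within that span. Turning to a further step of this class, the class's rule gives that step's barrier in the SMD model of acetonitrile as the one in the conductor-like model of acetonitrile less 0.5 kcal/mol, plus or minus 0.3 kcal/mol, the span's greatest distance from the median; the margin speaks of the shift alone and leaves open whether either model is right; more than half of the median shift is margin here (0.3 kcal/mol of 0.5 kcal/mol): the direction carries to a further step, the size much less so. For the step at hand, 21.0 kcal/mol less 0.5 kcal/mol gives 20.5 kcal/mol, the very value computed in the SMD model of acetonitrile, to the tenth; without the 0.5 kcal/mol of the rule the gap is 0.5 kcal/mol.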